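The question: following the reaction `Clc1ccccc1[N:3]=[N+:9]=[N-:8].FC(F)(F)[C:1]#[C:7]C(F)(F)F>>FC(F)(F)[c:1]1[n:3](-c2ccccc2Cl)[n:9][n:8][c:7]1C(F)(F)F` from its reactant end to its product end, which bonds change, where does the transition state lie, and how high is the barrier?

Two bonds have to be made, N3-C1 and N8-C7, and none is drawn as breaking. N3 is the azide nitrogen that carries the chlorophenyl ring, N9 is the middle nitrogen with the formal positive charge, and N8 is the terminal nitrogen with the formal negative charge. C1 and C7 are the two carbons of the triple bond, and each carries a trifluoromethyl group. The new bonds tie N3 to C1 and N8 to C7, while N9 stays between N3 and N8, and C1 stays joined to C7. The chlorine stays on its ring, next to the carbon that bears N3. The product is drawn with a five-membered ring of three nitrogens and two carbons. That ring bears the chlorophenyl group on one nitrogen and a trifluoromethyl group on each of its two carbons, and the drawing shows no formal charges.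

As drawn, from left to right, this step is a 1,3-dipolar cycloaddition of an azide to an alkyne.

Two conventions come before any number. By bond order is meant the Wiberg bond order in the IAO basis, by charge the IAO charge. Energies are given in electronic energy at B3LYP-D3(BJ)/def2-SVP in the gas phase and a barrier is counted from the complex of the two partners, unless something else is named.

The atoms to watch along the path are the pair N3 and C1 and the pair N8 and C7: once 25% of the stretch of the path in which the bonds change lies behind, the electronic energy at B3LYP-D3(BJ)/def2-SVP in the gas phase has come to 13.3 kcal/mol above the complex of the two partners; N3-C1 measures 2.27 Å (bond order 0.18), N8-C7 measures 2.29 Å (0.18).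

Where does the transition state lie? The transition state is reached at 34% of the stretch of the path in which the bonds change. How far have N3-C1 and N8-C7 come at that point? At the transition state the two forming bonds stand, on average, at 21% of their change in bond order; under 40% counts as early and over 60% as late, so it is early; the per cent of the stretch measures something else, the place on the way. Along the path the bonds change in one stage.

How high is the barrier? The calculation finds a barrier of 14.1 kcal/mol in electronic energy above the complex of the two partners at B3LYP-D3(BJ)/def2-SVP in the gas phase. Beside it stands a barrier of 16.0 kcal/mol in electronic energy above the complex of the two partners at ωB97M-V/def2-TZVP//B3LYP-D3(BJ)/def2-SVP in the gas phase.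

Beyond the barrier, N3, C1, N8 and C7 are again the atoms to read: once 97% of the stretch of the path in which the bonds change lies behind, the electronic energy at B3LYP-D3(BJ)/def2-SVP in the gas phase has come to 43.0 kcal/mol below the complex of the two partners; N3-C1 measures 1.46 Å (bond order 1.16), N8-C7 measures 1.39 Å (1.27).

The point at 97% of that stretch is not the path's end: its energy stands 25.9 kcal/mol above the minimum at the product end of the path. The calculation puts on the whole path a reaction energy that comes to -68.9 kcal/mol in electronic energy between the minima at the two ends of the path at B3LYP-D3(BJ)/def2-SVP in the gas phase.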